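Reading the drawn partners. `C[CH:2]=[C:6]=O` is a ketene: C2 carries a methyl group and one hydrogen and is double-bonded to C6, and C6 is double-bonded to its own oxygen. `CC(C)(C)C[CH:4]=[O:1]` is an aldehyde: C4 carries one hydrogen and is double-bonded to O1, and its other neighbour is a methylene group attached to a tert-butyl group. The product `C[C@H:2]1[C:6](=O)[O:1][C@H:4]1CC(C)(C)C` is a four-membered ring that runs C4, C2, C6, O1 and back to C4. The methyl group stays on C2, the methylene chain stays on C4, and C6 keeps its outer oxygen as a carbonyl group. With labels, the whole change is `C[CH:2]=[C:6]=O.CC(C)(C)C[CH:4]=[O:1]>>CC(C)(C)C[C@H:4]1[C@@H:2](C)[C:6](=O)[O:1]1`.

Two bonds form: C2-C4 and C6-O1. C2-C6 drops to a single bond, and C4-O1 drops to a single bond.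

From these structures the forecaster reasoned that C6 would be strongly electrophilic. The lone pairs of O1 should make it the natural nucleophile toward C6. The forecaster argued that charge should build on the ketene half while C4 would become more cationic. The forecaster concluded that C6-O1 would change first and that C2-C4 would close only after that charge separation. The forecaster pictured the path as two stages through one transition state with no genuine intermediate. The forecaster judged that the transition state would be central. The forecaster expected a demanding step, because the charge separation would find nothing around it to stabilise it.

Now the path itself, from the reactant end to the product end. One note on conventions for these notes: energies are given in electronic energy at B3LYP-D3(BJ)/def2-SVP in the gas phase, unless something else is named, and a barrier is counted from the complex of the two partners. Another for later reference: the bond orders are of Wiberg's kind, in the IAO basis.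

Where on the path does the saddle point sit? The transition state lies at 29% of the stretch of the path in which the bonds change. The blind forecast that the transition state would be central does not hold: judged by how far the bond changes have come, the transition state is early.

Worth writing down the two new bonds at this spot: 29% into the stretch of the path in which the bonds change, the electronic energy at B3LYP-D3(BJ)/def2-SVP in the gas phase stands at 26.0 kcal/mol above the complex of the two partners; C2-C4 is 2.36 Å long (bond order 0.29), C6-O1 is 1.76 Å long (0.45).

Then the height of this spot. The climb comes out as a 26.0 kcal/mol barrier in electronic energy above the complex of the two partners at B3LYP-D3(BJ)/def2-SVP in the gas phase. Beside it stands a 27.9 kcal/mol barrier in electronic energy above the complex of the two partners at ωB97M-V/def2-TZVP//B3LYP-D3(BJ)/def2-SVP in the gas phase. The blind forecast of 28.0 kcal/mol for the barrier in electronic energy above the complex of the two partners at B3LYP-D3(BJ)/def2-SVP in the gas phase was 2.0 kcal/mol too high, which counts as a hit.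

Past the saddle point, the thing to follow is the ring as it takes its final form. Toward the product end the new ring is what to look at: 97% into the stretch of the path in which the bonds change, the electronic energy at B3LYP-D3(BJ)/def2-SVP in the gas phase stands at 8.3 kcal/mol below the complex of the two partners; C2-C4 is 1.63 Å long (bond order 0.93), C6-O1 is 1.38 Å long (0.99).

Last come the shape of the whole path and the sequence of the two new bonds. The blind forecast that the path would run in two stages does not hold: along the path the bonds change in one stage. For the sequence, the forecast that C6-O1 would change before C2-C4 along the path has the numbers leaning in its favour: they put C6-O1 ahead, though not by enough on every measure for a firm call.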